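Let us begin at the reactant end of the path, where every bond still stands as drawn on the left of this reaction: `COC[N:3]=[N+:8]=[N-:2].Fc1cc(F)cc(C[C:4]#[CH:1])c1>>COC[n:3]1[n:8][n:2][cH:1][c:4]1Cc1cc(F)cc(F)c1`. The step drawn here, read from left to right, is a 1,3-dipolar cycloaddition of an azide to an alkyne.

Take the left side of the arrow with me, one molecule at a time. In the azide you see a chain of three nitrogens, N3, N8 and N2. N3 carries the methoxymethyl group, N8 bears a formal positive charge and N2 a formal negative charge. In the alkyne, C4 and C1 share a triple bond. C1 carries a hydrogen, and C4 carries a methylene group that leads on to a difluorophenyl ring.

Now look to the right of the arrow. What has appeared there? You find a five-membered ring of three nitrogens and two carbons. Read the labels on both sides of the arrow and you can name the new connections: N3-C4 forms, and N2-C1 forms. N3-N8, N8-N2 and C4-C1 stand on both sides of the arrow, and on the right they are members of the ring. The methoxymethyl group on N3 and the methylene group on C4 are now neighbours across the new bond N3-C4, and C1 still carries its hydrogen.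

Before we walk along the path, you need two conventions. Here the level is B3LYP-D3(BJ)/def2-SVP in the gas phase, energies are told in electronic energy and a barrier is measured from the complex of the two partners, save where something else is named. Likewise, the charges are IAO charges and the bond orders are of Wiberg's kind, in the IAO basis. The path has a single stage.

Keep your eye on N3-C4 and N2-C1: at 25% of the stretch of the path in which the bonds change, the electronic energy at B3LYP-D3(BJ)/def2-SVP in the gas phase is 18.3 kcal/mol above the complex of the two partners, with N3-C4 at 2.30 Å (bond order 0.20), N2-C1 at 2.17 Å (0.26).

Where does the transition state lie? The transition state comes at 30% of the stretch of the path in which the bonds change.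

How far have the forming bonds come there? At the transition state the two forming bonds stand, on average, at 22% of their change in bond order; under 40% counts as early and over 60% as late, so it is early; the per cent of the stretch measures something else, the place on the way.

And how high is that saddle point? For this step the calculation finds an 18.7 kcal/mol barrier above the complex of the two partners, in electronic energy at B3LYP-D3(BJ)/def2-SVP in the gas phase. Beside it stands a 23.7 kcal/mol barrier above the complex of the two partners, in electronic energy at ωB97M-V/def2-TZVP//B3LYP-D3(BJ)/def2-SVP in the gas phase.

Now turn to the other side of the barrier. Here again the atoms to watch are N3, C4, N2 and C1: at 99% of the stretch of the path in which the bonds change, the electronic energy at B3LYP-D3(BJ)/def2-SVP in the gas phase is 56.1 kcal/mol below the complex of the two partners, with N3-C4 at 1.48 Å (bond order 1.15), N2-C1 at 1.39 Å (1.29). From the point at 99% of that stretch the energy has 12.7 kcal/mol yet to fall to the minimum at the product end of the path. The calculation gives a reaction energy of -68.8 kcal/mol between the minima at the two ends of the path, in electronic energy at B3LYP-D3(BJ)/def2-SVP in the gas phase.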